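In `C[C:4]#[N+:8][CH2-:2]` a methyl group sits on C4, which is bonded to N8, the atom with the positive charge. The unsubstituted methylene end C2, bonded to N8 as well, bears the negative charge. In `C[C:7](C=O)=[CH2:3]` C7 carries a methyl group and the aldehyde group, and a double bond joins it to the unsubstituted methylene carbon C3. Each molecule thus brings one substituted and one unsubstituted carbon to the reaction.

Which ends can join? Two pairings are open. On the substituted carbon at unsubstituted carbon path, C4-C3 and C2-C7 form: `C[C:4]#[N+:8][CH2-:2].C[C:7](C=O)=[CH2:3]>>C[C:4]1=[N:8][CH2:2][C@@:7](C)(C=O)[CH2:3]1`. On the substituted carbon at substituted carbon path, C4-C7 and C2-C3 form: `C[C:4]#[N+:8][CH2-:2].C[C:7](C=O)=[CH2:3]>>C[C:4]1=[N:8][CH2:2][CH2:3][C@:7]1(C)C=O`. The products, `C[C:4]1=[N:8][CH2:2][C@@:7](C)(C=O)[CH2:3]1` and `C[C:4]1=[N:8][CH2:2][CH2:3][C@:7]1(C)C=O`, each hold a five-membered ring. In both paths C3-C7 drops to a single bond and C4-N8 drops from a triple to a double bond.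

Which pairing should come to the lower barrier? The forecaster reasoned that conjugation with the aldehyde group would make C3 the electrophilic end of the alkene. It argued that C4 would be the better nucleophile of the two ends because of its carbene-like character and its methyl group. It reasoned that the rival pairing would bring the substituted carbons C4 and C7 directly against each other. The forecaster expected that the path forming C4-C3 and C2-C7 would have the lower barrier, and it guessed the size of the gap.

Here the level is ωB97M-V/def2-TZVP//B3LYP-D3(BJ)/def2-SVP in the gas phase, energies are told in electronic energy and a barrier is measured from the separated molecules, save where something else is named. On the two barriers, the blind forecast that the substituted carbon at unsubstituted carbon path would have the lower barrier does not hold: the barrier in electronic energy above the separated molecules at ωB97M-V/def2-TZVP//B3LYP-D3(BJ)/def2-SVP in the gas phase on the substituted carbon at unsubstituted carbon path, 1.0 kcal/mol, is higher than that on the substituted carbon at substituted carbon path, -0.3 kcal/mol. The blind forecast of 2.5 kcal/mol for the gap by which the substituted carbon at unsubstituted carbon path would lie below the other, both barriers taken in electronic energy above the separated molecules at ωB97M-V/def2-TZVP//B3LYP-D3(BJ)/def2-SVP in the gas phase, came out 3.8 kcal/mol too large.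

What do the saddle points look like? Charges are IAO charges and bond orders are Wiberg bond orders in the IAO basis, at B3LYP-D3(BJ)/def2-SVP. The transition state is early in both paths. How far apart are the reacting carbons there? In one optimised structure, C4-C3 at the transition state of the substituted carbon at unsubstituted carbon path, 2.36 Å, is shorter than C2-C7, 2.75 Å. In the other, C2-C3 at the transition state of the substituted carbon at substituted carbon path, 2.44 Å, is shorter than C4-C7, 2.60 Å.

How wide is the gap between the two barriers? The barrier in electronic energy above the separated molecules at ωB97M-V/def2-TZVP//B3LYP-D3(BJ)/def2-SVP in the gas phase of the substituted carbon at unsubstituted carbon path lies 1.3 kcal/mol above that of the substituted carbon at substituted carbon path. The substituted carbon at substituted carbon path is favoured over the substituted carbon at unsubstituted carbon path, of the paths computed. The calculation also holds a second pair of barriers. The barrier in electronic energy above the separated molecules at B3LYP-D3(BJ)/def2-SVP in the gas phase on the substituted carbon at unsubstituted carbon path, -2.8 kcal/mol, is higher than that on the substituted carbon at substituted carbon path, -4.1 kcal/mol.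

And the products? In `C[C:4]1=[N:8][CH2:2][C@@:7](C)(C=O)[CH2:3]1` C7 stands between C2 and C3, with C3 joined to C4. In `C[C:4]1=[N:8][CH2:2][CH2:3][C@:7]1(C)C=O` C7 stands between C3 and C4. The reaction energy in electronic energy between the separate, relaxed molecules of the two sides at ωB97M-V/def2-TZVP//B3LYP-D3(BJ)/def2-SVP in the gas phase on the substituted carbon at unsubstituted carbon path, -75.0 kcal/mol, is lower than that on the substituted carbon at substituted carbon path, -73.8 kcal/mol.

What differs at the atoms themselves? Take the two carbons of the former double bond. At C7 and C3 the calculation finds a charge of -0.04 e on C7 at the transition state of the substituted carbon at substituted carbon path and a charge of -0.28 e on C3. The same two atoms show a charge of -0.06 e on C7 at the transition state of the substituted carbon at unsubstituted carbon path and a charge of -0.26 e on C3. Next comes the methylene end of the other molecule. The charge on C2 at the transition state of the substituted carbon at substituted carbon path, -0.27 e, is more negative than that at the transition state of the substituted carbon at unsubstituted carbon path, -0.24 e. At the end with the methyl group, the charge on C4 at the transition state of the substituted carbon at substituted carbon path, 0.11 e, is more positive than that at the transition state of the substituted carbon at unsubstituted carbon path, 0.07 e.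

Does the charge on C4 go along with the barrier in this pair?

In this pair the lower barrier in electronic energy above the separated molecules at ωB97M-V/def2-TZVP//B3LYP-D3(BJ)/def2-SVP in the gas phase goes with the more positive charge on C4 at the transition state.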